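The frontier orbitals of the two reacting molecules open the question of which one gives electrons to the other, and the molecules are these: partner A is `N#C[C:2]#[N+:3][O-:9]`, which bears C2, N3 and O9, and partner B is `C[C:5](=[S:6])c1ccc(OC(F)(F)F)cc1`, which bears C5 and S6. The calculation finds the HOMO of partner A at -8.4 eV at B3LYP-D3(BJ)/def2-SVP and the LUMO of partner A at -2.3 eV at B3LYP-D3(BJ)/def2-SVP. Beside these stand the HOMO of partner B at -6.0 eV at B3LYP-D3(BJ)/def2-SVP and the LUMO of partner B at -2.7 eV at B3LYP-D3(BJ)/def2-SVP.

Which pairing of a filled with an empty orbital lies closer? The gap from the HOMO of partner A to the LUMO of partner B at B3LYP-D3(BJ)/def2-SVP, 5.8 eV, is larger than the gap from the HOMO of partner B to the LUMO of partner A at B3LYP-D3(BJ)/def2-SVP, 3.7 eV.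

What has to happen to the structures? Drawn out, the step is `N#C[C:2]#[N+:3][O-:9].C[C:5](c1ccc(OC(F)(F)F)cc1)=[S:6]>>C[C@:5]1(c2ccc(OC(F)(F)F)cc2)[O:9][N:3]=[C:2](C#N)[S:6]1`. The step drawn here, read from left to right, is a 1,3-dipolar cycloaddition of a nitrile oxide to a thiocarbonyl group.

Two new bonds must form, C2-S6 and O9-C5, and the product holds a five-membered ring of C5, O9, N3, C2 and S6. S6-C5 drops to a single bond. C2-N3 is a triple bond on the left and a double bond on the right. C2 carries the cyano group, while C5 carries a methyl group and an aryl ring with a trifluoromethoxy group.

Do the two new bonds arise in a single passage, or does an intermediate lie between them? The path runs in one stage, through a saddle point with 2.38 Å for C2-S6 and 2.56 Å for O9-C5 at the transition state. For comparison, the finished ring has a C2-S6 distance of 1.77 Å at the product end of the path and an O9-C5 distance of 1.44 Å.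

How far has each bond come at the saddle point? For this, the charges are IAO charges and the bond orders are of Wiberg's kind, in the IAO basis, at B3LYP-D3(BJ)/def2-SVP. C2-S6 stands at 30% of its change in bond order at the transition state, and O9-C5 stands at 14% of its change in bond order. Of the bonds already present, the same point has a bond order of 1.54 for S6-C5 and a bond order of 1.47 for N3-O9.

Does one new bond run ahead of the other? Along the path O9-C5 lags behind C2-S6. And where on the path does the saddle point lie? The saddle point is early.

Which way has charge moved by then? Partner B has given up 0.12 e of charge at the transition state, and partner A has taken up 0.12 e of charge at the transition state.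

How high is the saddle point? The level is ωB97M-V/def2-TZVP//B3LYP-D3(BJ)/def2-SVP in the gas phase, the energies are given in electronic energy and a barrier is counted from the complex of the two partners, unless something else is named. The calculation gives a 12.6 kcal/mol barrier at ωB97M-V/def2-TZVP//B3LYP-D3(BJ)/def2-SVP in the gas phase, in electronic energy, above the complex of the two partners.

Where does the step end? The path closes with a -38.8 kcal/mol reaction energy at ωB97M-V/def2-TZVP//B3LYP-D3(BJ)/def2-SVP in the gas phase, in electronic energy, between the minima at the two ends of the path.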